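`CC1(C)OCO[C:5]1=[O:8].[H][H]`

A ring of four atoms, C5, O8, Ha and Hb, carries the bond changes at the saddle point of this reaction: `CC1(C)OCO[C:5]1=[O:8].[H][H]>>CC1(C)OCO[CH:5]1[OH:8]`. What changes in this step is this: a carbon-hydrogen bond forms, a hydrogen-oxygen bond forms, a hydrogen-hydrogen bond breaks and a carbon-oxygen double bond becomes a single bond; the class of this step holds steps that start from two molecules, taken from a public data set and computed anew, that share one pattern of such changes with it. The class takes in which changing bonds share an atom and leaves out all else in a structure; in size the members go up to 9 non-hydrogen atoms. The larger molecule, `CC1(C)OCO[C:5]1=[O:8]`, is a cyclic ester built on a five-membered ring. C5 is a ring carbon that carries a double bond to O8, an atom outside the ring. Its two ring neighbours are an oxygen atom and a quaternary carbon bearing two methyl groups. That oxygen is joined to a methylene carbon, which is joined to the second ring oxygen, and this second oxygen closes the ring at the quaternary carbon. In the reactant, C5 has three neighbours and bears no hydrogen, while O8 has C5 as its sole neighbour. The other molecule, `[H][H]`, is dihydrogen: the two atoms Ha and Hb, joined by a single bond. Neither molecule carries a formal charge. The Ha-Hb bond breaks, and its two atoms end on different atoms of the carbonyl group. C5-Hb forms, O8-Ha forms, and C5-O8 drops to a single bond. In the product, `CC1(C)OCO[CH:5]1[OH:8]`, C5 bears a hydrogen atom and a hydroxyl group. Measured from the separated molecules, the two barriers share one level, B3LYP-D3(BJ)/def2-SVP in the gas phase, which also gave geometries and harmonic frequencies; in this class two molecules meet at the saddle point. Vibrations keep half a quantum each even at absolute zero: the zero-point energy; its change on the way to the saddle point goes into the barrier. A correction of +2.0 kcal/mol leads from this step's barrier of 68.4 kcal/mol in electronic energy to 70.4 kcal/mol with zero-point energy. 44 steps of the class are counted: their median correction is +1.8 kcal/mol, and four of five run from +1.1 kcal/mol to +3.0 kcal/mol; this step's correction lies inside that range. For a further step of the class: its electronic barrier plus 1.8 kcal/mol, margin 1.2 kcal/mol: enough in at least four of five counted steps. The rule's answer for this step is 70.2 kcal/mol, the calculated barrier 70.4 kcal/mol; they part by 0.2 kcal/mol: inside the margin.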